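The question is which bonds change in the step `C/[C:6](=[N:8]/O)[C:1](=O)[CH:9](C)[CH3:7]>>C[CH:9]=[CH2:7].C[C:6]([NH:8]O)=[C:1]=O`, and what barrier the calculation gives it.

The reactant `C/[C:6](=[N:8]/O)[C:1](=O)[CH:9](C)[CH3:7]` is a ketone, and its carbonyl carbon C1 has a carbon neighbour on each side. On one side stands C6, the carbon of an oxime group. C6 bears a methyl group and is double-bonded to N8, and N8 bears a hydroxyl group and, as drawn, no hydrogen. On the other side stands C9, the methine carbon of an isopropyl group. C9 bears one hydrogen, a methyl group that takes no part in the step, and the methyl carbon C7. Of the three hydrogens on C7, the reacting one is H7.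

What is called its class here: steps of two public data sets, computed anew, whose bonds form, break and change in order between the same elements and in the same pattern as this one's.

The reacting atoms are H7, C7, C9, C1, C6 and N8, and at the saddle point they form a ring of six atoms. H7 passes from carbon to nitrogen: C7-H7 breaks and N8-H7 forms. C9-C1 breaks as well, and the one molecule becomes two. C9-C7 rises to a double bond. C1-C6 rises to a double bond, and C6-N8 drops to a single bond. The hydroxyl group on N8, the carbonyl oxygen on C1 and the methyl groups on C6 and C9 stay where they are drawn. One product is propene, `C[CH:9]=[CH2:7]`, with C9 and C7 as its alkene carbons. The other is the ketene `C[C:6]([NH:8]O)=[C:1]=O`, in which C1 bears just C6 and its oxygen, and N8 bears the former H7 and the hydroxyl group.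

Gas phase, electronic energies, barriers from the minimum at the reactant end of the path; the geometries come from B3LYP-D3(BJ)/def2-SVP. +2.3 kcal/mol: by so much this step's barrier moves from M06-2X/def2-TZVP, 69.6 kcal/mol, to ωB97M-V/def2-TZVP, 71.9 kcal/mol. Among the 41 steps of its class computed alike the median move is +1.7 kcal/mol; between +0.6 kcal/mol and +2.3 kcal/mol lie eight of ten: this step lies at the upper edge of that span. In eight of ten or more of these steps the class's median, added to the barrier at M06-2X/def2-TZVP, gave the barrier at ωB97M-V/def2-TZVP to within 1.1 kcal/mol: on a next step of the class computed alike allow for that much. For this step the sum is 71.3 kcal/mol and the barrier at ωB97M-V/def2-TZVP 71.9 kcal/mol: 0.6 kcal/mol apart, within the allowance; with nothing added the two barriers lie 2.3 kcal/mol apart; this step is one of the 41 steps counted.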